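Pair to keep straight, the 1,3-dioxolan-2-yl member first: `C[C@@:2]1(C2OCCO2)[CH2:1][CH:8]=[N:7]1>>C/[C:2](C1OCCO1)=[N:7]\[CH:8]=[CH2:1]`, then the 4-pyridyl member: `C[C@@:2]1(c2ccncc2)[CH2:1][CH:8]=[N:7]1>>C/[C:2](c1ccncc1)=[N:7]\[CH:8]=[CH2:1]`.

The two reactions shown share their class: either one, taken from left to right as drawn, is a four-electron ring opening of a 1-azetine.

Same in both: the left-hand side is a four-membered ring of three carbons and one nitrogen, with one carbon-nitrogen double bond inside it. By labels, the ring runs C2, C1, C8, N7 and back to C2, with the double bond between C8 and N7. C1 is a methylene, C8 carries one hydrogen, and C2 carries a methyl group plus the group that varies. The right-hand side is an open chain: C1 as a methylene end, then C8, N7 and C2. The bond changes are the same for both members. C1-C2 breaks, so the ring is gone. C1-C8 rises to a double bond, N7-C2 rises to a double bond, and C8-N7 drops to a single bond.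

The one changed group is the substituent on C2. The 1,3-dioxolan-2-yl member has a five-membered ring there, bonded through its carbon between the two oxygens. The 4-pyridyl member has a six-membered ring there, bonded through the carbon across from its nitrogen. On the left-hand side, the group sits directly on C2, at one end of the bond that breaks. On the right-hand side, it is still on C2, now the carbon end of the N7-C2 double bond.

Structures are not part of the comparison: reactants and products are those optimised at B3LYP-D3(BJ)/def2-SVP for both levels; what is compared throughout is the electronic reaction energy in the gas phase; right-hand side less left-hand side, taken between the reactant and the product, each at its lowest located minimum: that is either member's reaction energy; which member has the lower, that is the more negative, reaction energy is said only for differences above 1.0 kcal/mol.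

The 1,3-dioxolan-2-yl member's reaction energy at M06-2X/def2-TZVP amounts to -2.0 kcal/mol, the 4-pyridyl member's to -7.4 kcal/mol: the 4-pyridyl member is lower in reaction energy by 5.4 kcal/mol.

At ωB97M-V/def2-TZVP the reaction energy of the 1,3-dioxolan-2-yl member is 0.2 kcal/mol and that of the 4-pyridyl member -4.7 kcal/mol, so that the 4-pyridyl member lies 4.9 kcal/mol lower.

Subtracting the 1,3-dioxolan-2-yl member's reaction energy from the 4-pyridyl member's gives the energy of a formal exchange: the 4-pyridyl member's reaction forwards, the 1,3-dioxolan-2-yl member's backwards.

The step from M06-2X/def2-TZVP to ωB97M-V/def2-TZVP changes the reaction energy of the 1,3-dioxolan-2-yl member by +2.2 kcal/mol and that of the 4-pyridyl member by +2.7 kcal/mol; the difference reads -5.4 kcal/mol at M06-2X/def2-TZVP and -4.9 kcal/mol at ωB97M-V/def2-TZVP and so changes by 0.5 kcal/mol.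

From 336 reactions of this class 399 pairs were formed and counted: 0.2 kcal/mol is the median size of a difference's change, 2.1 kcal/mol that of a reaction energy's shift; in eight pairs out of ten the change is 0.6 kcal/mol or less; for the 296 pairs that can be ranked at M06-2X/def2-TZVP, the ranking at ωB97M-V/def2-TZVP is the same in 273, reversed in none and too close to call in 23; that count includes this pair.

For one more pair from the class, the difference at ωB97M-V/def2-TZVP can be put equal to the one at M06-2X/def2-TZVP, a rule that is off by 0.6 kcal/mol or less eight times out of ten; of the 296 ranked pairs the ranking survives in 273; single reaction energies are shifted at least twice as much, 2.1 kcal/mol against 0.2 kcal/mol in the median; the counts compare one setting with the other and give no verdict on either level.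

This pair: a change of 0.5 kcal/mol in the difference, within the 0.6 kcal/mol that covers eight pairs in ten; the 4-pyridyl member stays the lower member, at M06-2X/def2-TZVP and at ωB97M-V/def2-TZVP.

How often such an estimate holds was counted on some computed cases of the class; for further cases it may hold less often.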